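Question: for the fragmentation `C[N:9](C)[CH:5](C)[NH:7][CH2:2]C>>C/[CH:2]=[NH+:7]\[CH-:5]C.C[NH:9]C`, state which bonds change, how the reaction runs along its path, where the transition state lies and how high the barrier is.

Start with the groups around the reacting atoms in `C[N:9](C)[CH:5](C)[NH:7][CH2:2]C`. C5 carries a methyl group, a hydrogen and two nitrogen atoms, N9 and N7. N9 bears two methyl groups. N7 bears one hydrogen and links C5 to C2. C2 carries a methyl group and two hydrogens, of which H2 is the one that moves. On the product side stand `C/[CH:2]=[NH+:7]\[CH-:5]C`, drawn with a positive formal charge on N7 and a negative one on C5, and the amine `C[NH:9]C`. Reading one side against the other, C5-N9 breaks, C2-H2 breaks and N9-H2 forms. The atoms H2, C2, N7, C5 and N9 close a ring of five atoms at the transition state.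

What would one expect from the structures alone? The forecaster reasoned that the lone pair on N7 could push toward C5 as N9 departs. It reasoned that negative charge would gather on N9 and that N9 would then serve as the base that takes H2. The forecaster thought that C2 would be acidified by its positively polarised neighbour N7. The forecaster concluded that C5-N9 should change before C2-H2. The forecaster argued that a charge-separated product without surroundings to stabilise it would be costly, so the transition state should be late. It pictured no intermediate well between the two ends, so the path should run in one stage. The forecaster judged that the methyl groups would not compensate for the cost of separating charge, so the barrier should be high.

Now the path itself, from the reactant end onward. Two conventions apply throughout: energies are given in electronic energy at B3LYP-D3(BJ)/def2-SVP in the gas phase, unless something else is named, and a barrier is counted from the minimum at the reactant end of the path. Likewise, charges are IAO charges and bond orders are Wiberg bond orders in the IAO basis.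

Near the start of the stretch, look at the distance from N9 to H2 and at the two bonds that are to break: 3% into the stretch of the path in which the bonds change, the electronic energy at B3LYP-D3(BJ)/def2-SVP in the gas phase stands at 18.0 kcal/mol above the minimum at the reactant end of the path; N9-H2 is 2.05 Å long (bond order 0.03), C5-N9 is 1.71 Å long (0.84), C2-H2 is 1.10 Å long (0.91).

The next thing to look at is the top of the path. There the calculation finds a 64.8 kcal/mol barrier in electronic energy above the minimum at the reactant end of the path at B3LYP-D3(BJ)/def2-SVP in the gas phase. On the same geometries, the second level yields a 71.8 kcal/mol barrier in electronic energy above the minimum at the reactant end of the path at ωB97M-V/def2-TZVP//B3LYP-D3(BJ)/def2-SVP in the gas phase. On the height of the barrier, the blind forecast of 58.0 kcal/mol for the barrier in electronic energy above the minimum at the reactant end of the path at B3LYP-D3(BJ)/def2-SVP in the gas phase came out 6.8 kcal/mol too low.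

Where does this top lie among the bond changes? The transition state comes at 46% of the stretch of the path in which the bonds change. The blind forecast that the transition state would be late holds: judged by how far the bond changes have come, the transition state is late.

Do the bonds change together or one after the other? For the hydrogen transfer, along the path N9-H2 and C2-H2 change together. Turning to the sequence of the two breaking bonds: the blind forecast that C5-N9 would change before C2-H2 along the path has the numbers leaning in its favour: near the start of the stretch they put C5-N9 ahead, though not by enough on every measure for a firm call.

At the far end of the stretch, look at the same three contacts again, now between the ylide and the amine: 100% into the stretch of the path in which the bonds change, the electronic energy at B3LYP-D3(BJ)/def2-SVP in the gas phase stands at 49.9 kcal/mol above the minimum at the reactant end of the path; N9-H2 is 1.02 Å long (bond order 0.86), C5-N9 is 2.57 Å long (0.04), C2-H2 is 2.17 Å long (0.05).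

As to the overall shape of the path, the blind forecast that the path would run in one stage holds: along the path the bonds change in one stage.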